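Which atoms of these two molecules become bonded to each other, and what does the calculation make of the step?

Take it slowly, and start with the groups at the reacting atoms, which you can read straight off the drawing: `[CH2:8]=[S+:9][O-:3].C[C:5](C)=[CH:1]c1ccncc1>>C[C:5]1(C)[CH2:8][S:9][O:3][C@H:1]1c1ccncc1`. As drawn, from left to right, this step is a 1,3-dipolar cycloaddition of a sulfine (a thiocarbonyl oxide) to an alkene.

On the left stands the sulfine `[CH2:8]=[S+:9][O-:3]`. Its carbon, C8, is a methylene end with two hydrogens and a double bond to S9. S9 bears the formal positive charge and is joined to O3, which bears the formal negative charge. The second molecule is the alkene `C[C:5](C)=[CH:1]c1ccncc1`. Its double bond runs between C5 and C1, and the two ends differ: C5 carries two methyl groups, while C1 carries one hydrogen and a pyridine ring, attached through the ring carbon opposite the nitrogen.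

On the right stands one neutral molecule, `C[C:5]1(C)[CH2:8][S:9][O:3][C@H:1]1c1ccncc1`, with a saturated ring of five atoms: three carbons, one sulfur and one oxygen. Going round it, you meet C5, C8, S9, O3 and C1. Two bonds are new on this side: C8-C5 forms, and O3-C1 forms. C8-S9 drops to a single bond, and C5-C1 drops to a single bond. The formal charges on S9 and O3 are gone. C1 is drawn with one defined configuration in the product.

The geometries come from B3LYP-D3(BJ)/def2-SVP and stay the same at both levels; each reaction energy is taken between the separate, relaxed molecules of the two sides; electronic energies in the gas phase are used throughout. At B3LYP-D3(BJ)/def2-SVP this step's reaction energy is -43.5 kcal/mol; at ωB97M-V/def2-TZVP it is -35.6 kcal/mol; that is a shift of +7.9 kcal/mol. Among the 512 steps counted for this class, the same change of level shifts the reaction energy by +8.1 kcal/mol in the median, by +6.5 kcal/mol to +9.6 kcal/mol in eight of ten; this step is among those counted and lies inside that span. Given a further step of the class, its reaction energy at B3LYP-D3(BJ)/def2-SVP plus 8.1 kcal/mol stands for the one at ωB97M-V/def2-TZVP, allowing 1.6 kcal/mol, as far as that span reaches from the median; such a margin covers the move from one level to the other and says nothing of the error left at the second. For this step the rule yields -43.5 kcal/mol plus 8.1 kcal/mol, that is -35.4 kcal/mol, against -35.6 kcal/mol at ωB97M-V/def2-TZVP, 0.2 kcal/mol away, inside the margin.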